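Here is the step I have to work through: `CC(=O)OC[C:8]1=[N:2][C@H:1](C)[CH2:5]1>>CC(=O)OC[C:8](/[N:2]=[CH:1]/C)=[CH2:5]`.

Bonds first. C5-C1 breaks. C5-C8 rises to a double bond. N2-C1 rises to a double bond. C8-N2 drops to a single bond. That is the whole list: one bond is lost and three change their order. No new connection appears between atoms that were apart.

Now the structures. The reactant is a four-membered ring with one double bond in it. I walk round the ring: C8, N2, C1, C5, and back to C8. The double bond lies between C8 and N2. C8 carries the side chain with the ester group. C1 carries a methyl group and a hydrogen, and it is the one stereocentre. C5 is a ring methylene. In the drawn product the ring is gone. I read the open chain from one side: C1, N2, C8, C5. C8 now holds N2, the side chain and C5 as a methylene end. N2 is joined to C1 by the double bond, and C1 keeps its methyl group. Nothing in the ester side chain is on my list.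

As drawn, from left to right, this step is a four-electron ring opening of a 1-azetine.

What is open? How many stages does the path have? Where on the path does the transition state lie? How high is the barrier? What happens to C5-C1 along the way? Where does the product end stand in energy against the reactant end?

I take these in turn. Stages come first. The path has a single stage.

Next I fix my yardstick for the bonds: bond orders are Wiberg bond orders in the IAO basis. Now the place of the transition state. The transition state lies at 36% of the stretch of the path in which the bonds change. Judged by how far the bond changes have come, the transition state is central.

The breaking bond deserves its own question. At what place does C5-C1 pass the midpoint of its change? C5-C1 reaches half of its change at 39% of the stretch of the path in which the bonds change.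

Now the energy, and I settle the convention for it: energies are given in electronic energy at B3LYP-D3(BJ)/def2-SVP in the gas phase, unless something else is named, and a barrier is counted from the minimum at the reactant end of the path. The calculation gives the climb to the transition state as a barrier in electronic energy above the minimum at the reactant end of the path at B3LYP-D3(BJ)/def2-SVP in the gas phase that comes to 31.6 kcal/mol. Beside it stands a barrier in electronic energy above the minimum at the reactant end of the path at ωB97M-V/def2-TZVP//B3LYP-D3(BJ)/def2-SVP in the gas phase that comes to 34.4 kcal/mol.

I walk on toward the product end and keep my eye on the two atoms that part. The next place to look is the pair C5 and C1, past the transition state.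

At 50% of the stretch of the path in which the bonds change the electronic energy at B3LYP-D3(BJ)/def2-SVP in the gas phase is 27.9 kcal/mol above the minimum at the reactant end of the path, with C5-C1 at 2.25 Å (bond order 0.35).

I move on along the path and look at the same pair of atoms, at the tail of the stretch.

At 98% of that stretch the energy is 9.5 kcal/mol, with C5-C1 at 2.63 Å (bond order 0.11). The point at 98% of that stretch is not the path's end: its energy stands 15.2 kcal/mol above the minimum at the product end of the path. The step carries a reaction energy in electronic energy between the minima at the two ends of the path at B3LYP-D3(BJ)/def2-SVP in the gas phase that comes to -5.7 kcal/mol.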